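`CC[CH:8]=[N+:6]=[N-:4].C1CC1[C:9]#[CH:2]>>CC[C@@H:8]1[N:6]=[N:4][CH:2]=[C:9]1C1CC1`

`[CH2:8]=[N+:6]=[N-:4].C1CC1[C:9]#[CH:2]>>C1CC1[C:9]1=[CH:2][N:4]=[N:6][CH2:8]1`

Each of the two reactions drawn here, read from left to right, is a 1,3-dipolar cycloaddition of a diazo compound to an alkyne.

Both the ethyl member and the hydrogen member use the same alkyne, ethynylcyclopropane: a cyclopropyl ring of three carbons carries C9, which is triple-bonded to the terminal carbon C2, and C2 bears one hydrogen. Both also have the same reacting diazo unit, the chain C8, N6, N4, drawn with a positive charge on N6 and a negative charge on N4. The same bonds form in each reaction: C8-C9 forms, and N4-C2 forms. No bond breaks as drawn. C8-N6 drops to a single bond, and C9-C2 goes from triple to double. The one change between the two reactions sits on C8, an atom that gains a bond. In the ethyl member the diazo partner is diazopropane, and C8 carries an ethyl group and one hydrogen. In the hydrogen member the diazo partner is diazomethane, and a hydrogen takes the place of that ethyl group, leaving C8 as a methylene end. Each product is a five-membered ring of C8, N6, N4, C2 and C9, with a double bond between N6 and N4, a double bond between C2 and C9, and the cyclopropyl ring on C9. In the ethyl member's product, C8 is a stereocentre.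

Which barrier is the lower is said only for gaps over 1.0 kcal/mol; every barrier below is an electronic energy in the gas phase; either member's barrier starts from the separated molecules; the energies at both levels rest on the geometries optimised at B3LYP-D3(BJ)/def2-SVP.

The ethyl member comes to a barrier of 12.2 kcal/mol at B3LYP-D3(BJ)/def2-SVP, the hydrogen member to one of 15.1 kcal/mol; the ethyl member's is the lower by 2.9 kcal/mol.

At B3LYP-D3(BJ)/def2-TZVP the calculation gives 14.5 kcal/mol for the ethyl member and 17.1 kcal/mol for the hydrogen member; the ethyl member's is the lower by 2.6 kcal/mol.

From B3LYP-D3(BJ)/def2-SVP to B3LYP-D3(BJ)/def2-TZVP the ethyl member's barrier moves by +2.3 kcal/mol and the hydrogen member's by +2.0 kcal/mol; with its sign, as the hydrogen member's barrier less the ethyl member's, the gap reads +2.9 kcal/mol and then +2.6 kcal/mol: a move of 0.3 kcal/mol.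

With 560 pairs of 484 reactions of this class counted, by size, the median move is 2.5 kcal/mol for a barrier and 0.4 kcal/mol for a gap, and eight gaps of ten move by 1.0 kcal/mol or less; of the 403 pairs with a called gap at B3LYP-D3(BJ)/def2-SVP the order is the same at B3LYP-D3(BJ)/def2-TZVP for 353, the other way round for 1 and too close to call for 49; this pair is one of those counted.

As for a further pair of this class, what the gap is at B3LYP-D3(BJ)/def2-SVP serves as the estimate at B3LYP-D3(BJ)/def2-TZVP, and eight of ten stay within 1.0 kcal/mol of that; a barrier by itself moves by 2.5 kcal/mol in the median, at least twice as far as a gap (0.4 kcal/mol); how true either level is lies outside these numbers.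

This pair's own move of the gap, 0.3 kcal/mol, lies within the 1.0 kcal/mol that covers eight cases of ten; the ethyl member has the lower barrier at B3LYP-D3(BJ)/def2-SVP and at B3LYP-D3(BJ)/def2-TZVP alike: the order holds.

How often such an estimate holds was counted on some computed cases of the class; for further cases it may hold less often.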